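The ring of atoms in which the bonds change is marked by the labels of the reaction as drawn: `C=C/[CH:8]=[N+:7](\C)[CH2-:9].C[C:2]#[CH:1]>>C=C[C@@H:8]1[N:7](C)[CH2:9][CH:1]=[C:2]1C`. At the transition state, C8, N7 and C9 of one partner and C1 and C2 of the other form a ring of five atoms.

The partner `C=C/[CH:8]=[N+:7](/[CH2-:9])C` carries formal charges on neighbouring atoms: N7 is positive and bears a methyl group, and C9, a methylene end, is negative. C8 is joined to N7 by a double bond and bears one hydrogen and the vinyl group. The vinyl group is drawn unchanged on both sides of the arrow. The partner `[CH:1]#[C:2]C` is an unsymmetrical alkyne: C1 is the terminal carbon with its hydrogen, and C2 bears the methyl group.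

Each partner therefore has two distinct ends, and two pairings can be drawn. This step takes one of them: C8 is joined to C2, and C9 is joined to C1. Two bonds form, C8-C2 and C9-C1. C8-N7 drops to a single bond, and C2-C1 drops to a double bond.

In the product, `C=C[C@H:8]1[C:2](C)=[CH:1][CH2:9][N:7]1C`, neither formal charge remains. N7 is a neutral amine nitrogen with three single bonds, and the ring of the product holds five atoms, with its one double bond between C1 and C2. C8 is a stereocentre bearing hydrogen, the vinyl group, N7 and C2. The methyl group on C2 and the vinyl group on C8 stand on adjacent ring atoms.

No structure was relaxed in a solvent: each number there rests on single points at the gas-phase geometries and is set against the gas phase; energies are electronic, at B3LYP-D3(BJ)/def2-SVP, the barrier counted from the complex of the two partners; 0.5 kcal/mol or less counts as about the same. The calculation gives this step a barrier of 5.5 kcal/mol in the gas phase. For acetonitrile, the conductor-like model raises the barrier by 1.0 kcal/mol; SMD raises it by 1.0 kcal/mol. C2 keeps its methyl group and C1 its hydrogen on both sides of the arrow. For toluene, the conductor-like model raises the barrier by 0.5 kcal/mol; SMD raises it by 0.4 kcal/mol: both count as about the same as in the gas phase. Between the two solvents in the conductor-like model the barrier differs by 0.5 kcal/mol, which counts as about the same. N7-C9 is a single bond in both drawings. Charges are IAO charges. The labelled atoms are C8, N7 and C9 of the partner with the vinyl group and C1 and C2 of the alkyne, and at them C8-C2 and C9-C1 form, C8-N7 drops to a single bond and C2-C1 drops to a double bond. Signs aside, the labelled atoms bear 0.11 e less charge at the transition state than at the reactant end of the path. Of every 100 steps computed alike whose labelled atoms bear over 0.10 e less charge, signs aside, at the transition state, acetonitrile in the conductor-like model lowers the barrier in 31, leaves it about the same in 35 and raises it in 34: this step is one of the 34 with the higher barrier; in SMD acetonitrile raises this step's barrier.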